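What does a correction do to the reaction energy of this step, and what margin should I keep on a further step of its kind?

Start with the drawing, `COC(=O)C[CH-:5][S@@+:2](C)[C:4](C)(C)[CH3:3]>>COC(=O)C[CH2:5][S:2]C.C[C:4](C)=[CH2:3]`, and with the groups that sit on its reacting atoms.

As drawn, from left to right, this step is an alpha',beta elimination of a free sulfonium ylide over five centres, the ylide carbon taking the beta hydrogen, giving an alkene and a sulfide.

On the left stands one molecule, `COC(=O)C[CH-:5][S@@+:2](C)[C:4](C)(C)[CH3:3]`. S2 bears a formal positive charge, and C5, bonded directly to it, bears a formal negative charge. A methylene group stands between C5 and the methyl ester group. S2 carries a methyl group and is drawn with a defined configuration. It also carries a tert-butyl group, whose central carbon is C4. C3 is one of the three methyl carbons of that group, and H3 is one of the hydrogens on C3.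

On the right stand two molecules, the sulfide `COC(=O)C[CH2:5][S:2]C` and the alkene `[CH2:3]=[C:4](C)C`. The sulfide holds S2 and C5, along with the ester group. The alkene holds C3 and C4, with two methyl groups on C4.

H3-C5 is the new bond on the product side. H3-C3 and C4-S2 break, and C3-C4 rises to a double bond. Neither product carries a formal charge.

The class is one in which one molecule becomes two; a single level serves throughout, B3LYP-D3(BJ)/def2-SVP in the gas phase, for geometries and harmonic frequencies too; a reaction energy here is the product side's energy less the reactant side's, taken between the separate, relaxed molecules of the two sides. This step's reaction energy: -29.9 kcal/mol in electronic energy, -30.8 kcal/mol with zero-point energy; the correction is -0.9 kcal/mol. The correction is a change in zero-point energy, the energy that every vibration keeps even at absolute zero: two molecules made from one have fewer vibrations together than the one had. Over all 8,144 computed steps in which one molecule becomes two, whatever their class, none larger than 24 non-hydrogen atoms, the corrections have their median at -3.8 kcal/mol; -5.0 kcal/mol to -2.4 kcal/mol holds four in five; for any such step of a class not counted here: take 3.8 kcal/mol off its electronic reaction energy; margin 1.4 kcal/mol. Narrowed to this class (50 counted steps) the median correction is -1.2 kcal/mol and four in five fall between -1.7 kcal/mol and -1.0 kcal/mol; the step told here stands over that range. To estimate the reaction energy with zero-point energy of a further step of this class, take 1.2 kcal/mol off its electronic reaction energy and allow 0.5 kcal/mol (how far that range reaches from its median); both margins are on the correction between the two kinds of energy, neither on the level's own error. The coarser rule, worked on this step, gives -33.7 kcal/mol where the calculation has -30.8 kcal/mol: 2.9 kcal/mol apart, outside the coarser rule's margin of 1.4 kcal/mol. The class's rule on this step: -29.9 kcal/mol less 1.2 kcal/mol gives -31.1 kcal/mol, 0.3 kcal/mol from the computed -30.8 kcal/mol, inside the class's margin of 0.5 kcal/mol; on this step the class's rule is the closer of the two; a step beyond the end of the class's range that lies nearer the median can still lie inside the class's margin, which is that range's longer side.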